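The groups at the reacting atoms of `C/C(C1OCCO1)=[C:3]1\[CH2:2][C:9](=O)[O:1]1>>CC(C1OCCO1)=[C:3]=[CH2:2].O=[C:9]=[O:1]` can be read off the drawing: C9 bears a carbonyl oxygen, C2 is a methylene carbon with two hydrogens, and C3 carries an exocyclic double bond to a carbon that holds a methyl group and a dioxolane ring, the ring being attached through the carbon between its two oxygens. As drawn, from left to right, this step is a loss of carbon dioxide from a 4-alkylidene beta-lactone to an allene. The lactone ring of the reactant has four members. Within it, O1 joins C3 to C9, and C2 is the other link between them. The product side holds two molecules. One is the allene `[CH2:2]=[C:3]=C(C)C1OCCO1`, a chain of three carbons with C2 as its methylene end, C3 in the centre, and the carbon bearing the methyl group and the dioxolane ring at the other end. The other is carbon dioxide `O=[C:9]=[O:1]`, built from C9, O1 and the carbonyl oxygen. Two bonds break: C2-C9 and O1-C3. No new bond joins atoms that stood apart in the reactant. C2-C3 rises to a double bond, and C9-O1 rises to a double bond. Reaction energies are differences between the separate, relaxed molecules of the two sides; all energies are electronic energies in the gas phase; the geometries come from B3LYP-D3(BJ)/def2-SVP and stay the same at both levels. This step's reaction energy is 2.0 kcal/mol at B3LYP-D3(BJ)/def2-SVP and -4.0 kcal/mol at B3LYP-D3(BJ)/def2-TZVP: a shift of -6.0 kcal/mol; the reaction energy's sign turns between the two levels. Among the 60 steps counted for this class, the shift has a median of -6.2 kcal/mol, eight of ten from -7.3 kcal/mol to -5.8 kcal/mol; this step, one of those counted, lies inside that span. Given a further step of the class, the estimate of the reaction energy at B3LYP-D3(BJ)/def2-TZVP is the value at B3LYP-D3(BJ)/def2-SVP less 6.2 kcal/mol, allowing 1.1 kcal/mol, that span's farthest reach from its median; such a margin covers the move from one level to the other and says nothing of the error left at the second. Worked on this step, 2.0 kcal/mol less 6.2 kcal/mol makes -4.2 kcal/mol; at B3LYP-D3(BJ)/def2-TZVP the calculation gives -4.0 kcal/mol, a gap of 0.2 kcal/mol, inside the margin. For steps of this kind the more reliable ωB97M-V/def2-TZVP puts the reaction energy about 6 kcal/mol higher than B3LYP-D3(BJ)/def2-TZVP does, which would make it about +2 kcal/mol for this step. Whether the step is uphill or downhill therefore depends on the level.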